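Question: how high is the barrier of the step `N(C(=O)NC(c1ccccc1)=O)[c:8]1[c:9](C(C)C)[cH:4][c:2](c(C)c1)[O:7][C:6](C)(C)[CH:1]=[CH2:11]>>c1cccc(c1)C(=O)NC(=O)N[C:8]1=[C:9]([C@H:4]([C:2](C(C)=C1)=[O:7])[CH2:11][CH:1]=[C:6](C)C)C(C)C`, and how long are C11-C4 and C6-O7 at its transition state?

From the structures the forecaster reasoned that the ring should give up its aromatic character in the product and that this should weigh on the barrier. The step is a Claisen rearrangement of an allyl aryl ether. In the reactant O7 links the ring carbon C2 to C6, which bears two methyl groups and the vinyl group made of C1 and C11. C4 is the ring carbon next to C2 that carries hydrogen, C9 bears the isopropyl group, and C8 bears the urea nitrogen. In the product C11-C4 forms and C6-O7 breaks. O7-C2 rises to a double bond, C1-C6 becomes a double bond and C11-C1 falls to a single bond. In the ring C9-C8 becomes a double bond, while C2-C4 and C4-C9 drop to single bonds.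

The forecaster reasoned that the two methyl groups on C6 should matter most. It thought that they should weaken C6-O7 and stabilise a partial positive charge at this tertiary centre. They should also give a more substituted alkene in the product, and that should lower the barrier. The forecaster expected C6-O7 to be strongly stretched at the transition state. The isopropyl group on C9 was thought to resist the approach of C11 to C4. That resistance should offset part of the gain and keep C11-C4 long at the saddle point. The forecaster judged that the urea nitrogen on C8 should help slightly at most. The forecaster concluded that the barrier should sit below that of the parent allyl aryl ether.

The origin of both energies and geometries is OrbMol v2, a neural network potential. For the energies, counting starts at the minimum at the start of the path, in gas-phase electronic energy. The energy balance of the step comes to a 7.5 kcal/mol reaction energy from start to end of the path. The climb comes out as a barrier of 33.1 kcal/mol. The blind guess of 30.0 kcal/mol for the barrier was 3.1 kcal/mol too low. A single starting conformer underlies the barrier.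

The bond orders are Wiberg values, taken from GFN2-xTB. The ring carries C2-C4 with a bond order of 1.20 at the saddle, C4-C9 with a bond order of 1.26 and C9-C8 with a bond order of 1.50. The allyl chain and the oxygen carry C11-C1 with a bond order of 1.49, C1-C6 with a bond order of 1.41 and O7-C2 with a bond order of 1.45. The forming bond and the breaking bond carry C11-C4 with a bond order of 0.32 and C6-O7 with a bond order of 0.25.

Now the lengths of the breaking bond. The reactant has C6-O7 at 1.45 Å in the path's first minimum, and the saddle point has C6-O7 measuring 2.15 Å at the transition state. The forecast of 2.35 Å for C6-O7 proved 0.20 Å too long. For the new bond, the product has C11-C4 of length 1.57 Å at the product end of the path, and the computed saddle point shows C11-C4 of length 2.20 Å at the saddle. The guess of 2.45 Å for C11-C4 turned out 0.25 Å too long. The potential imitates ωB97M-V/def2-TZVPD. To agree with DFT on similar steps, the energy of the saddle point was lowered by three tenths of a kcal/mol.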